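Student: If somebody sees only the drawn structures of this water loss, how near can they come to the barrier and to the geometry of the transition state?

Tutor: Let us begin with what the forecaster had in hand. It had the reactant `C=NC(N)O`, the two products `[CH-]=[N+]=CN` and `O`, and the list of bonds that change. It had no energy, no optimised geometry and no frequency. With labels the step is `N[CH:6]([N:2]=[CH2:9])[OH:4]>>N[CH:6]=[N+:2]=[CH-:9].[OH2:4]`. The hydroxyl oxygen O4 sits on C6, C6 is joined to N2, N2 is doubly bonded to C9, and C9 carries H9. To make water, C6-O4 breaks, C9-H9 breaks and O4-H9 forms. The fragment that is left over is drawn with a positive formal charge on N2 and a negative one on C9.

From there the forecaster reasoned toward the barrier. It thought that the hydrogen on the imine carbon would be strongly bound, with no group nearby that would make it acidic. It argued that O4 would have to take on hydroxide character while leaving C6, and that only then could it accept H9. The forecaster judged the charge-separated product to be a high-energy species. It also expected the cyclic hand-over of the hydrogen across the short chain to add to the cost. The amino group on C6 was thought to help by supporting the cationic nitrogen, but the forecaster assumed that this help would leave the step hard all the same. Its guess for the barrier was accordingly a high one.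

On the geometry, the forecaster reasoned that a step ending in so costly a product should have a transition state that looks like the products. It therefore expected the carbon-oxygen bond to be stretched almost to the point of rupture, and it expected the carbon-hydrogen bond to be clearly lengthened as well. In its classification the transition state would be late.

Now the calculation, starting with the geometry. In the reactant minimum the leaving group is bound with C6-O4 at 1.42 Å at the reactant end of the path, and at the saddle point the optimised structure has C6-O4 at 2.15 Å at the transition state. On this distance, the forecast of 2.10 Å for C6-O4 was 0.05 Å too short, which counts as a hit. The next bond to ask about is the one that holds the migrating hydrogen. The path starts with C9-H9 at 1.10 Å at the reactant end of the path and reaches C9-H9 at 1.44 Å at the transition state. The forecast of 1.35 Å for C9-H9 was 0.09 Å too short, which counts as a hit. On the receiving side the saddle point shows O4-H9 at 1.19 Å, against O4-H9 at 0.99 Å at the product end of the path. The motion across the saddle point belongs to a single imaginary frequency of 1154i cm-1. Within that mode, of the stretching of the three forming and breaking bonds in the imaginary mode, C9-H9 makes up 50%, and of the stretching of the three forming and breaking bonds in the imaginary mode, O4-H9 makes up 49%.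

How far have the bonds come at that point? A word on terms: by bond order is meant the Wiberg bond order in the IAO basis, by charge the IAO charge, at B3LYP-D3(BJ)/def2-SVP. For the bond to the leaving oxygen, C6-O4 stands at 73% of its change in bond order at the transition state. For the two bonds of the hydrogen transfer, C9-H9 stands at 56% of its change in bond order, and O4-H9 stands at 59% of its change in bond order. Over all of them, the three forming and breaking bonds have made 62% of their change in bond order on average. As to where that places the saddle point on the path, the blind forecast that the transition state would be late holds: this is a late transition state.

What remains is the height. The convention comes before any energy: unless something else is named, an energy here is an electronic energy at ωB97M-V/def2-TZVP on geometries from B3LYP-D3(BJ)/def2-SVP in the gas phase, and a barrier is counted from the minimum at the reactant end of the path. Between its two ends the path has a reaction energy in electronic energy between the minima at the two ends of the path at ωB97M-V/def2-TZVP//B3LYP-D3(BJ)/def2-SVP in the gas phase that comes to 37.1 kcal/mol. For the climb itself, two other functionals can be heard beforehand. One gives a barrier of 49.2 kcal/mol in electronic energy above the minimum at the reactant end of the path at B3LYP-D3(BJ)/def2-SVP in the gas phase. Another gives a barrier of 55.1 kcal/mol in electronic energy above the minimum at the reactant end of the path at M06-2X/def2-TZVP//B3LYP-D3(BJ)/def2-SVP in the gas phase. The reference calculation arrives at a barrier of 53.0 kcal/mol in electronic energy above the minimum at the reactant end of the path at ωB97M-V/def2-TZVP//B3LYP-D3(BJ)/def2-SVP in the gas phase. Set against that number, the blind forecast of 60.0 kcal/mol for the barrier in electronic energy above the minimum at the reactant end of the path at ωB97M-V/def2-TZVP//B3LYP-D3(BJ)/def2-SVP in the gas phase was 7.0 kcal/mol too high.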